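A: The forecaster could see the structures, the bonds that change, the level and the medium. It could see no number of the calculation. The step as drawn is `c1cncc([C:5]2=[CH:4][C:6](=[O:7])[C:1](=[O:3])[O:10]2)c1>>c1cncc([C:5]([CH:4]=[C:6]=[O:7])=[O:10])c1.[C-:1]#[O+:3]`.

B: What kind of step is that?

A: As drawn, from left to right, this step is a loss of carbon monoxide from a furan-2,3-dione to an alpha-oxoketene.

B: Read me the starting ring.

A: The ring has five members. It runs O10, C1, C6, C4, C5 and back to O10. C1 bears O3, C6 bears O7, and C5 bears the pyridyl ring and the double bond to C4. O10-C1 and C1-C6 break, so C1 leaves with O3 and the rest of the ring opens into a chain.

B: How did the forecaster picture the electrons?

A: The forecaster pictured the lone pair of O10 pushing toward C5. Density should then shift from the ring double bond down to C6. That shift would turn the carbonyl at C6 into the ketene and expel C1 from both sides at once.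

B: And the height of the climb?

A: The forecaster reasoned that carbon monoxide should be a very stable fragment. It reasoned that the conjugated ketene should be rather stable too, so the step should not be strongly uphill. The forecaster inferred its figure for the barrier from these two points.

B: What about the two breaking bonds at the transition state?

A: The forecaster expected both bonds to C1 to lengthen. It thought C1-C6 should be the weaker bond because it joins two carbonyl carbons, and it expected that bond to stretch more. It reasoned that lone-pair donation from oxygen should reinforce O10-C1, which should keep that bond shorter.

B: And the look of the saddle point?

A: The forecaster assumed both bonds would be extended and carbon monoxide would be unfinished. It concluded that the transition state would be central.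

B: Now the calculation. What are the energies?

A: The level is B3LYP-D3(BJ)/def2-SVP in the gas phase and the energies are given in electronic energy with zero-point energy, unless something else is named; a barrier is counted from the reactant at its lowest located minimum. The step comes with a reaction energy in electronic energy with zero-point energy between the separate, relaxed molecules of the two sides at B3LYP-D3(BJ)/def2-SVP in the gas phase that comes to 17.1 kcal/mol.

B: And the climb?

A: It comes out as a barrier of 25.1 kcal/mol in electronic energy with zero-point energy above the reactant at its lowest located minimum at B3LYP-D3(BJ)/def2-SVP in the gas phase. The blind forecast of 33.0 kcal/mol for the barrier in electronic energy with zero-point energy above the reactant at its lowest located minimum at B3LYP-D3(BJ)/def2-SVP in the gas phase lies 7.9 kcal/mol over the calculated value.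

B: Take O10-C1 next.

A: The path opens with O10-C1 measuring 1.39 Å at the reactant end of the path and reaches O10-C1 measuring 2.07 Å at the transition state. The forecast of 1.78 Å for O10-C1 is 0.29 Å shorter than the calculated value.

B: And the carbon-carbon bond?

A: Here the path opens with C1-C6 measuring 1.56 Å at the reactant end of the path and reaches C1-C6 measuring 2.07 Å at the transition state. The forecast of 2.05 Å for C1-C6 is 0.02 Å shorter than the calculated value and counts as a hit. But the guess that C1-C6 would stretch more than O10-C1 does not hold.

B: What happens in the rest of the molecule?

A: By bond order is meant the Wiberg bond order in the IAO basis, by charge the IAO charge. The departing carbon monoxide shows a bond order of 2.39 for C1-O3 at the transition state. The ketene end carries a bond order of 1.44 for C6-C4 and a bond order of 1.95 for O7-C6. The other end of the chain carries a bond order of 1.55 for O10-C5 and a bond order of 1.21 for C4-C5.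

B: Which charges go with that?

A: The path carries O10 with a charge of -0.32 e at the reactant end of the path, then O10 with a charge of -0.42 e at the transition state. The departing carbon goes from C1 with a charge of 0.47 e at the reactant end of the path to C1 with a charge of 0.28 e at the transition state. Its neighbour in the ring goes from C6 with a charge of 0.30 e at the reactant end of the path to C6 with a charge of 0.43 e at the transition state.

B: How far have the two breaking bonds come?

A: Take the two bonds to C1: the bond order of C1-C6 at the transition state, 0.37, is larger than that of O10-C1, 0.25. In terms of progress, O10-C1 has made 76% of its change in bond order at the transition state, and C1-C6 has made 58% of its change in bond order. On average the two breaking bonds stand at 67% of their change in bond order. At the transition state, C1-C6 is less advanced than O10-C1.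

B: And in sequence along the path?

A: Along the path O10-C1 changes before C1-C6, and along the path the bonds change in one stage.

B: So what is the look of the saddle point?

A: The blind forecast that the transition state would be central does not hold: the saddle point is late. With the geometries unchanged, a better level, ωB97M-V/def2-TZVP, gives this step a reaction energy of +9.1 kcal/mol with zero-point energy.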